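Faced with `FC(F)(F)[C@H:6]([CH:4]=[CH2:7])[C@H:5](c1ccccc1)[CH:2]=[CH2:3]>>FC(F)(F)/[CH:6]=[CH:4]/[CH2:7][CH2:3]/[CH:2]=[CH:5]/c1ccccc1`, what would a forecaster think of first? The forecaster pictured the six carbons of the step as one cyclic array with long partial bonds at both ends. What can anyone read off the drawing before thinking further? C6 carries the trifluoromethyl group and C5 carries the phenyl group. C6-C5 breaks, and C7-C3 forms between the two methylene ends. C4-C6 and C5-C2 each rise to a double bond, and C7-C4 and C2-C3 each drop to a single bond. The step drawn here, read from left to right, is a Cope rearrangement.

What has to be known before anything firm can be said about this step? Three things: the height of the barrier, the lengths of C7-C3 and C6-C5 at the transition state, and the place of that transition state along the path. Each of them can be reasoned about from the drawing alone, so the reasoning comes first.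

The forecaster reasoned from the barrier of the unsubstituted parent. The forecaster reasoned that the phenyl group would stabilise radical character developing at C5. It argued that the trifluoromethyl group would help to weaken C6-C5. It thought that forming two conjugated alkenes would add a pull of its own, but the count was mistaken: only the alkene that carries the phenyl group is conjugated. The forecaster concluded that the barrier should lie below the parent's.

What of the two lengths? The forecaster judged that two unsubstituted methylene ends should give C7-C3 as a normal and slightly long partial bond. It expected C6-C5 to be stretched only moderately. And the place on the path? The forecaster reasoned that the exothermic drive should make the transition state early. It pictured the forming bond as still long at that point.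

Now the calculation, and the opening question is what it has located between the two ends. At the transition state the reacting atoms form a ring of six atoms, in a chair. What marks this structure as a saddle point? The optimised structure has a single imaginary frequency of 437i cm-1. How is the motion across that saddle point shared out? Of the stretching of the two forming and breaking bonds in the imaginary mode, C7-C3 makes up 61%. How many stages does the path have? Along the path the bonds change in one stage.

Energies come next, and each needs its terms fixed: unless the sentence names something else, read every energy as electronic energy at B3LYP-D3(BJ)/def2-SVP in the gas phase and every barrier as measured from the minimum at the reactant end of the path. How do the two ends of the path compare? The calculation finds a -7.5 kcal/mol reaction energy in electronic energy between the minima at the two ends of the path at B3LYP-D3(BJ)/def2-SVP in the gas phase. And how high is the pass between them? The climb comes out as a barrier of 26.2 kcal/mol in electronic energy above the minimum at the reactant end of the path at B3LYP-D3(BJ)/def2-SVP in the gas phase. The blind forecast of 26.5 kcal/mol for the barrier in electronic energy above the minimum at the reactant end of the path at B3LYP-D3(BJ)/def2-SVP in the gas phase proved 0.3 kcal/mol too high, which counts as a hit.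

The lengths need a reference, so what does the finished new bond measure? The path ends with C7-C3 measuring 1.56 Å at the product end of the path. How much of that distance is still open at the saddle point? The optimised structure has C7-C3 measuring 2.25 Å at the transition state. The forecast of 2.05 Å for C7-C3 proved 0.20 Å too short.

The same two questions apply to the bond that goes. The path begins with C6-C5 measuring 1.56 Å at the reactant end of the path. The saddle point has C6-C5 measuring 2.17 Å at the transition state. The forecast of 2.15 Å for C6-C5 proved 0.02 Å too short, which counts as a hit. Set side by side, C6-C5 at the transition state, 2.17 Å, is shorter than C7-C3, 2.25 Å.

A measure of bonding comes next, and its terms need fixing too: the bond orders are of Wiberg's kind, in the IAO basis and the charges are IAO charges. What do the two main bonds show? The computed structure has a bond order of 0.35 for C7-C3 at the transition state and a bond order of 0.42 for C6-C5. What of the four bonds beside them? C4-C6 and C5-C2 show a bond order of 1.37 for C4-C6 and a bond order of 1.35 for C5-C2. C7-C4 and C2-C3 show a bond order of 1.53 for C7-C4 and a bond order of 1.54 for C2-C3.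

And the charges on the two carbons of the bond that goes? The path begins with -0.14 e on C6 at the reactant end of the path and -0.10 e on C5. The saddle point carries -0.19 e on C6 at the transition state and -0.11 e on C5.

How far has each of the two main bonds come? C7-C3 has covered 36% of the way to its product bond order, and C6-C5 has covered 56% of the way to its product bond order. Across the pair, the two forming and breaking bonds have made 46% of their change in bond order on average. As to where the saddle point lies on the path, the blind forecast that the transition state would be early does not hold: this is a central transition state. B3LYP-D3(BJ)/def2-SVP puts this step's barrier too low: on the same geometries ωB97M-V/def2-TZVP gives 34.6 kcal/mol.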